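`FC(F)(F)c1cccc(/[CH:2]=[CH:1]/[CH2:8][Si:4](F)(F)F)c1>>FC(F)(F)c1cccc([C@@H:2]([CH:1]=[CH2:8])[Si:4](F)(F)F)c1`

`F/[CH:2]=[CH:1]/[CH2:8][Si:4](F)(F)F>>F[C@H:2]([CH:1]=[CH2:8])[Si:4](F)(F)F`

One class holds both reactions shown: taken from left to right as drawn, either one is a 1,3-silyl shift of an allylsilane.

The single change between the two structures is the group on C2: the 3-(trifluoromethyl)phenyl member carries there a benzene ring, bound through one ring carbon and bearing a trifluoromethyl group meta to that carbon, and the fluoro member carries one fluorine atom. On the left-hand side of each reaction stands an alkene with a double bond between C2 and C1, drawn trans; C1 is bonded to the methylene carbon C8, and C8 bears the trifluorosilyl group through Si4. On the right-hand side stands a terminal alkene with C8 as its methylene end, and C2 is a stereocentre bearing hydrogen, the varied group, C1 and Si4. In both reactions the right-hand side has the bond Si4-C2, which forms, and Si4-C8 breaks. C1-C2 drops to a single bond, and C8-C1 rises to a double bond. The varied group stands on C2, an atom whose bonds change, on both sides. On the left-hand side C2 is an alkene carbon, three bonds from Si4; on the right-hand side C2 is bonded to Si4 directly, and the varied group and the trifluorosilyl group share that carbon. In the fluoro member the fluorine atom is itself bonded to C2. In the 3-(trifluoromethyl)phenyl member the ring carbon is the atom next to C2, and the trifluoromethyl group stands further off, on the ring.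

In the solvent model no structure is relaxed again: reactants and products stand as optimised in the gas phase; either member's reaction energy is a difference between the reactant and the product, each at its lowest located minimum: right-hand side less left-hand side; the four reaction energies are electronic energies, computed at B3LYP-D3(BJ)/def2-SVP; lower means more negative or less positive, and a lower member is named only where the two differ by more than 1.0 kcal/mol.

For the reaction energy in the gas phase the calculation returns 6.0 kcal/mol for the 3-(trifluoromethyl)phenyl member and 9.3 kcal/mol for the fluoro member: the 3-(trifluoromethyl)phenyl member is lower in reaction energy by 3.3 kcal/mol.

The 3-(trifluoromethyl)phenyl member has a reaction energy of 6.5 kcal/mol in a conductor-like polarizable continuum model of toluene, the fluoro member one of 9.6 kcal/mol; the 3-(trifluoromethyl)phenyl member's reaction energy is the lower of the two, by 3.1 kcal/mol.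

The difference, the fluoro member's reaction energy less the 3-(trifluoromethyl)phenyl member's, is what a formal exchange would cost or give: the fluoro member's reaction forwards together with the 3-(trifluoromethyl)phenyl member's backwards.

As the medium changes, the 3-(trifluoromethyl)phenyl member's reaction energy shifts by +0.5 kcal/mol, the fluoro member's by +0.3 kcal/mol; with its sign, the difference is +3.3 kcal/mol before and +3.1 kcal/mol after the change, 0.2 kcal/mol apart.

Within the class (241 counted pairs from 183 reactions), a pair's difference changes by a median of 0.1 kcal/mol, against 0.1 kcal/mol for a reaction energy alone, both as sizes; in eight pairs out of ten the change is 0.3 kcal/mol or less; 133 pairs can be ranked in the gas phase, and in the conductor-like model of toluene the ranking is unchanged in 127, reversed in none and lost, as too close, in 6; that count includes this pair.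

For a pair of the class that was not counted, estimate the difference in the conductor-like model of toluene by the one in the gas phase; eight times out of ten the two lie within 0.3 kcal/mol; in 127 of the 133 ranked pairs the lower member stays the same; in this class one reaction energy alone shifts no more than a difference changes: 0.1 kcal/mol against 0.1 kcal/mol in the median; the 0.3 kcal/mol reflects how the differences scatter, not how accurate the continuum model is.

This pair's own difference changes by 0.2 kcal/mol between the two settings, within the rule's 0.3 kcal/mol; the 3-(trifluoromethyl)phenyl member stays the lower member, in the gas phase and in the conductor-like model of toluene.

How often such an estimate holds was counted on some computed cases of the class; for further cases it may hold less often.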